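`Br[C@H:7]1[CH2:1][C:3](c2ccccc2)=[N:8]1`

A bromine sits on C7 and a phenyl group sits on C3 in the step on the board today, `Br[C@H:7]1[CH2:1][C:3](c2ccccc2)=[N:8]1>>Br/[CH:7]=[N:8]\[C:3](c1ccccc1)=[CH2:1]`. Which atoms make up the ring on the left? There are four of them, C7, C1, C3 and N8, so you are looking at a four-membered ring with one nitrogen in it. C7 carries its bromine and one hydrogen, and it is the one stereocentre of the drawing. C1 is a plain methylene with two hydrogens. C3 carries the phenyl group and a double bond to N8, and N8 bears no substituent.

What do you see on the right? You see an open chain of four atoms in the sequence C7, N8, C3, C1, with the bromine still on C7 and the phenyl group still on C3. Nothing has been added and nothing has left, so one molecule is simply rearranging its own bonds.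

Now go through the two drawings bond by bond. Where has the ring gone? The link between the methylene and the bromine-bearing carbon is missing on the right: C1-C7 breaks. The other three ring bonds stay in the chain, and each of them changes. C3-N8 drops to a single bond, N8-C7 rises to a double bond, and C1-C3 rises to a double bond. Outside the phenyl ring, the left side has one double bond and the right side has two, and these two flank C3-N8. C1 ends up as a methylene end of the chain, and C7 is now a doubly bonded carbon with one hydrogen.

So how high is the pass between these two structures? Each number in a solvent rests on single points at the gas-phase geometries, in electronic energy at B3LYP-D3(BJ)/def2-SVP, and is set against the gas phase; the barrier is counted from the minimum at the reactant end of the path; up to 0.5 kcal/mol counts as about the same. For this ring opening the calculation finds a barrier of 41.3 kcal/mol in the gas phase. The conductor-like model raises the barrier by 1.2 kcal/mol in acetonitrile and raises it by 0.6 kcal/mol in toluene. SMD raises the barrier by 2.3 kcal/mol in acetonitrile and raises it by 1.6 kcal/mol in toluene. For acetonitrile SMD leaves the barrier 1.1 kcal/mol above the conductor-like model's, the larger of the two gaps between the models. The charges are IAO charges. The labelled atoms are the four ring atoms as drawn, C1, C3, N8 and C7: C1-C7 breaks, C3-N8 drops to a single bond, and N8-C7 and C1-C3 rise to double bonds. Signs aside, the labelled atoms bear about as much charge at the transition state as at the reactant end of the path. Of every 100 steps computed alike whose labelled atoms bear about as much charge, signs aside, at the transition state, acetonitrile in the conductor-like model lowers the barrier in 48, leaves it about the same in 35 and raises it in 17: this step is one of the 17 with the higher barrier; in SMD acetonitrile raises this step's barrier.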